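What the forecaster had in hand was the pair of drawn structures, the list of bonds that change, and the method to be used; what it lacked was any geometry, energy or bond order from the calculation. The reactant is `CO[C@](C)(O)C(C)(O)O`, with labels `C[O:4][C@:7](C)(O)[C:6](C)(O)[OH:3]`, and the product is `C[O:4][C@@:6](C)(O)[C:7](C)(O)[OH:3]`. Two neighbouring saturated carbons, C6 and C7, each carry a methyl group and a hydroxyl group that stay where they are. C7 also bears the methoxy oxygen O4, and C6 bears the hydroxyl oxygen O3. In the step the two oxygens change places: C7-O4 breaks and C6-O3 breaks, while C7-O3 forms and C6-O4 forms. The reacting atoms C6, C7, O3 and O4 make up a ring of four atoms at the transition state.

The forecaster reasoned that reactant and product would be nearly the same molecule, with only the methoxy and hydroxyl groups exchanged across the carbon-carbon bond. It reasoned that the two ends of the path should therefore lie close in energy, and that the transition state should sit midway between them. The forecaster pictured each migrating oxygen bridging both carbons at that point. For O3 it expected the bond to C6 and the bond to C7 to be alike in length, both stretched beyond an ordinary carbon-oxygen single bond yet still within bonding contact. On the barrier, the forecaster argued that an exchange of two sigma bonds through a four-membered array should be intrinsically costly. It thought that the carbons would have no hydrogen to assist, and that the remaining hydroxyl groups and the oxygen lone pairs could help only somewhat. A very high barrier was what it expected.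

The geometry comes first. For the hydroxyl oxygen on its way to C7, the optimised saddle point has a C7-O3 distance of 1.94 Å at the transition state, against a C7-O3 distance of 1.40 Å at the product end of the path. On this length, the blind forecast of 2.00 Å for C7-O3 at the transition state came out 0.06 Å too long, which counts as a hit. The bond that the same oxygen gives up starts from a C6-O3 distance of 1.41 Å at the reactant end of the path, and the saddle point shows a C6-O3 distance of 2.01 Å at the transition state. The forecast of 2.00 Å for C6-O3 came out 0.01 Å too short, which counts as a hit. The methoxy oxygen is described by two further distances: C6-O4 at the transition state, 2.13 Å, is longer than C7-O4, 2.05 Å.

An energy needs its convention: barriers are counted from the minimum at the reactant end of the path; unless something else is named they are given in electronic energy, in the gas phase, at ωB97M-V/def2-TZVP//B3LYP-D3(BJ)/def2-SVP. The climb from the reactant minimum to the four-membered saddle point is found as a barrier in electronic energy above the minimum at the reactant end of the path at ωB97M-V/def2-TZVP//B3LYP-D3(BJ)/def2-SVP in the gas phase that comes to 83.3 kcal/mol. As to that height, the blind forecast of 75.0 kcal/mol for the barrier in electronic energy above the minimum at the reactant end of the path at ωB97M-V/def2-TZVP//B3LYP-D3(BJ)/def2-SVP in the gas phase came out 8.3 kcal/mol too low. The two minima are separated by a reaction energy in electronic energy between the minima at the two ends of the path at ωB97M-V/def2-TZVP//B3LYP-D3(BJ)/def2-SVP in the gas phase that comes to -0.9 kcal/mol.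

How far each bond has come at the saddle point is a question of bond orders, and here the charges are IAO charges and the bond orders are of Wiberg's kind, in the IAO basis, at B3LYP-D3(BJ)/def2-SVP. For the two bonds that break, C7-O4 has made 75% of its change in bond order at the transition state, and C6-O3 has made 70% of its change in bond order. For the two that form, C7-O3 has made 35% of its change in bond order, and C6-O4 has made 20% of its change in bond order. Along the whole course the path runs in one stage, and along the path C7-O4 and C6-O3 change together. Over the four bonds, on average the four forming and breaking bonds stand at 50% of their change in bond order at the transition state. Regarding the place of the saddle point on the path, the blind forecast that the transition state would be central holds: this is a central transition state.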